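Look at this step with me: `COCC[C:4](=[O:6])[CH2:5][Si:2](C)(C)C>>COCC[C:4]([O:6][Si:2](C)(C)C)=[CH2:5]`. What would you think first? The forecaster thought that the silicon should swing away from C5 and over to the carbonyl oxygen O6. As drawn, from left to right, this step is a 1,3-shift of a silyl group from carbon to oxygen.

Now read the drawing for yourself. On the left, C4 carries a double bond to O6, a methoxyethyl chain and C5, a methylene carbon that holds the trimethylsilyl group. The chain runs from C4 through two methylene carbons to an oxygen with a methyl group on it. On the right, O6 holds the silicon, and C4 is joined to C5 by a double bond. The chain is the same on both sides, and the three methyl groups stay on silicon. So Si2-O6 forms and Si2-C5 breaks, while C5-C4 rises to a double bond and C4-O6 drops to a single bond.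

How might the silicon get across? The forecaster pictured a single concerted event in a cyclic arrangement built from Si2, C5, C4 and O6. It reasoned that silicon could tolerate five neighbours at once. O6 was thought to act as the internal nucleophile. The forecaster concluded that silicon would be partly attached to both C5 and O6 at the transition state.

Where should that transition state sit? The forecaster reasoned that a silicon-oxygen bond should be considerably stronger than a silicon-carbon bond. It concluded that the step should be favourable. The forecaster judged that a favourable concerted step of this kind should have a central transition state. The forecaster pictured the Si2-C5 bond there as stretched yet still present, and it expected the Si2-O6 contact to be short already because O6 should approach an apical site on silicon. It guessed a length for each of the two. And the barrier? The forecaster argued that a migration of this sort should need heating, and it guessed a figure for the barrier from that.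

Hold those expectations in your head while we open the calculation. How many stages does the path have? The path runs in one stage. Let me fix the terms for the energies: energies are given in free energy (low modes after Grimme, 1 M) at ωB97M-V/def2-TZVP//B3LYP-D3(BJ)/def2-SVP in the gas phase, unless something else is named, and a barrier is counted from the reactant at its lowest located minimum. In the calculation the step has a reaction energy in free energy (low modes after Grimme, 1 M) between the separate, relaxed molecules of the two sides at ωB97M-V/def2-TZVP//B3LYP-D3(BJ)/def2-SVP in the gas phase that comes to -7.3 kcal/mol. How high is the climb from the reactant? The computed answer is a barrier in free energy (low modes after Grimme, 1 M) above the reactant at its lowest located minimum at ωB97M-V/def2-TZVP//B3LYP-D3(BJ)/def2-SVP in the gas phase that comes to 33.9 kcal/mol. The blind forecast of 28.0 kcal/mol for the barrier in free energy (low modes after Grimme, 1 M) above the reactant at its lowest located minimum at ωB97M-V/def2-TZVP//B3LYP-D3(BJ)/def2-SVP in the gas phase lies 5.9 kcal/mol under the calculated value.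

Now go to the geometry, and take the new bond. The finished bond comes out as Si2-O6 at 1.70 Å at the product end of the path, and the saddle point has Si2-O6 at 1.98 Å at the transition state. The forecast of 1.95 Å for Si2-O6 is 0.03 Å shorter than the calculated value and counts as a hit. What about the bond that breaks? It starts as Si2-C5 at 1.92 Å at the reactant end of the path, and the optimised saddle point has Si2-C5 at 2.31 Å at the transition state. The forecast of 2.30 Å for Si2-C5 is 0.01 Å shorter than the calculated value and counts as a hit.

The charges are IAO charges and the bond orders are of Wiberg's kind, in the IAO basis, at B3LYP-D3(BJ)/def2-SVP. Begin with the atoms. On silicon you read a charge of 1.12 e on Si2 at the reactant end of the path and then a charge of 1.20 e on Si2 at the transition state. The oxygen O6 shows a charge of -0.43 e on O6 at the reactant end of the path and then a charge of -0.51 e on O6 at the transition state. The carbon C5 shows a charge of -0.57 e on C5 at the reactant end of the path and then a charge of -0.54 e on C5 at the transition state.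

And the bonds themselves? Around silicon the saddle point holds an Si2-O6 bond order of 0.41 and an Si2-C5 bond order of 0.36. Along the chain of C5, C4 and O6 the same structure has a C5-C4 bond order of 1.38 and a C4-O6 bond order of 1.37.

How far has each bond at silicon come? Si2-O6 has covered 53% of the way to its product bond order, and Si2-C5 has covered 56% of the way to its product bond order. The two forming and breaking bonds have made 55% of their change in bond order on average. Si2-C5 and Si2-O6 are about equally far along at the transition state, with a synchronicity of 0.97 at the transition state. What does that make of the structure as a whole? The blind forecast that the transition state would be central holds: this is a central transition state.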